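`O=[N+]([O-])c1ccc([C:7](=[O:2])[SiH3:4])cc1`

The bond Si4-O2 has to form and the bond Si4-C7 has to break in this reaction: `O=[N+]([O-])c1ccc([C:7](=[O:2])[SiH3:4])cc1>>O=[N+]([O-])c1ccc([C:7][O:2][SiH3:4])cc1`. The step drawn here, read from left to right, is a 1,2-shift of silicon from carbon to oxygen in an acylsilane. The reactant has C7 as its carbonyl carbon, with three partners: O2 through a double bond, Si4 through a single bond, and one carbon of a six-membered benzene ring. Si4 carries three hydrogens and nothing else beyond C7. Across the ring from the carbon that holds C7, in the para position, stands a nitro group, drawn with a formal positive charge on its nitrogen and a formal negative charge on one of its two oxygens. O2 starts with C7 as its sole partner and ends with two, C7 and Si4. C7-O2 drops to a single bond. In the product, C7 is a carbene carbon as drawn, uncharged and free of hydrogen, holding two bonds, one to O2 and one to the ring carbon. Nothing was optimised in a solvent model: the gas-phase geometries are kept, and the energy in such a model is computed on them as they are; a barrier is counted from the reactant at its lowest located minimum; all barriers rest on electronic energies from B3LYP-D3(BJ)/def2-SVP. This step's barrier stands at 36.1 kcal/mol in the gas phase and at 37.2 kcal/mol in a conductor-like polarizable continuum model of acetonitrile: a change of +1.1 kcal/mol. Across the 105 steps counted in this class, the median shift of the barrier is +1.0 kcal/mol; eight of ten lie between +0.2 kcal/mol and +1.7 kcal/mol; this step is one of the counted; it lies within that span. Should a further step of the class come up, the class's rule gives that step's barrier in the conductor-like model of acetonitrile as the one in the gas phase plus 1.0 kcal/mol, plus or minus 0.8 kcal/mol (so far does the span reach from its median); the margin speaks of the shift alone and leaves open whether the continuum model is right; more than half of the median shift is margin here (0.8 kcal/mol of 1.0 kcal/mol): the direction carries to a further step, the size much less so. This step's barrier by the rule is 36.1 kcal/mol plus 1.0 kcal/mol, which is 37.1 kcal/mol, and the calculation in the conductor-like model of acetonitrile has 37.2 kcal/mol, and that leaves 0.1 kcal/mol, inside the margin; with nothing added the gap would be 1.1 kcal/mol.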